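`C[C@@H:6]1[CH:1]=[C:8](Br)[CH2:4][S:7]1(=O)=O>>C/[CH:6]=[CH:1]/[C:8](Br)=[CH2:4].O=[S:7]=O`

`C[C@H:6]1[CH:1]=[C:8](C2CCC2)[CH2:4][S:7]1(=O)=O>>C/[CH:6]=[CH:1]/[C:8](C1CCC1)=[CH2:4].O=[S:7]=O`

As drawn, from left to right, either reaction is a cheletropic loss of sulfur dioxide from a 3-sulfolene to a diene.

The one group that changes between the two structures is the one on C8: a bromine atom in the bromo member, a cyclobutyl ring in the cyclobutyl member, attached through one of its ring carbons. Now the skeleton, same for both. Each reactant is a five-membered ring made of S7, C6, C1, C8 and C4. S7 is the ring sulfur, carrying two oxygens and bonded to C6 and C4. C6 carries a methyl group and one hydrogen, C4 is a ring methylene, and C1 and C8 share the ring double bond. In both members, C6-S7 and C4-S7 break, and the drawing shows no new bond between atoms that were unconnected. C6-C1 rises to a double bond, C8-C4 rises to a double bond, and C1-C8 drops to a single bond. Note the position: C8 has no bond to S7, and it sits next to C4, one of the two carbons that part from sulfur. The ring opens to a chain diene, with the methyl group still on C6, C4 as a terminal methylene and the varied group still on C8. S7 leaves with its two oxygens as sulfur dioxide.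

Both members' barriers are counted from the reactant at its lowest located minimum; gaps of 1.0 kcal/mol or less are left uncalled; both levels are asked on one set of geometries, optimised at B3LYP-D3(BJ)/def2-SVP; all barriers here are electronic energies in the gas phase.

At M06-2X/def2-TZVP one finds a barrier of 30.7 kcal/mol for the bromo member and of 32.7 kcal/mol for the cyclobutyl member; between the two lies a gap of 2.0 kcal/mol, the bromo member being the lower.

At ωB97M-V/def2-TZVP the calculation gives 32.6 kcal/mol for the bromo member and 34.5 kcal/mol for the cyclobutyl member; the bromo member's is the lower by 1.9 kcal/mol.

Set against M06-2X/def2-TZVP, ωB97M-V/def2-TZVP moves the bromo member's barrier by +1.9 kcal/mol and the cyclobutyl member's by +1.8 kcal/mol; the gap, the cyclobutyl member's barrier less the bromo member's, goes from +2.0 kcal/mol to +1.9 kcal/mol: a move of 0.1 kcal/mol.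

Over 397 counted pairs, made of 293 reactions of this class, by size, the median move is 2.1 kcal/mol for a barrier and 0.2 kcal/mol for a gap, and eight gaps of ten move by 0.4 kcal/mol or less; of the 240 pairs whose gap is called at M06-2X/def2-TZVP, the order is kept at ωB97M-V/def2-TZVP by 227, turned round by none and too close to call for 13; this pair is one of those counted.

With a further pair of the class in view, the gap at M06-2X/def2-TZVP carries over to ωB97M-V/def2-TZVP as it is, within 0.4 kcal/mol in eight cases of ten; a single barrier is another matter: its median move, 2.1 kcal/mol, is at least twice the gap's, 0.2 kcal/mol; the 0.4 kcal/mol comes from the spread of the gaps' moves and holds nothing of the error of either level.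

This pair's gap moves by 0.1 kcal/mol, within the 0.4 kcal/mol that eight of ten keep; the order of the two holds, with the bromo member the lower at M06-2X/def2-TZVP as at ωB97M-V/def2-TZVP.

How often such an estimate holds was counted on some computed cases of the class; for further cases it may hold less often.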